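Both reactants share one core and differ in a single group, as the two reactions show: the trimethoxysilyl member runs as `CO[Si](OC)(OC)[C@@H:8]([O:2][CH:1]=[CH2:3])[CH:4]=[CH2:9]>>CO[Si](OC)(OC)/[CH:8]=[CH:4]\[CH2:9][CH2:3][CH:1]=[O:2]`, and the 4-pyridyl member runs as `c1cc([C@@H:8]([O:2][CH:1]=[CH2:3])[CH:4]=[CH2:9])ccn1>>c1cc(/[CH:8]=[CH:4]\[CH2:9][CH2:3][CH:1]=[O:2])ccn1`. In each, C8 carries the oxygen O2, the alkenyl carbons C4 and C9, and the group that varies. That group is attached through silicon in one member and through a ring carbon in the other. O2 in turn carries the carbons C1 and C3. As drawn, C3-C9 forms and O2-C8 breaks in the same step. C1-O2 rises to a double bond, and so does C8-C4, while C3-C1 and C4-C9 drop to single bonds. The reacting atoms form a ring of six atoms, in a boat at the transition state. The varied group therefore sits directly on an atom that loses a bond.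

From these structures the forecaster reasoned that C8 would become partly electron-deficient at the transition state. The forecaster expected the pyridine ring to conjugate with the emerging double bond. It reasoned that the ring would gain nothing of this kind in the reactant. The pyridine nitrogen was thought to dampen the effect somewhat. The forecaster judged silicon on C8 to be a weak stabiliser with no real conjugation. It thought that the three methoxy groups would reduce any donation further. The forecaster concluded that the 4-pyridyl member would have the lower barrier and that a definite gap would separate the two.

Energies are given in electronic energy at ωB97M-V/def2-TZVP//B3LYP-D3(BJ)/def2-SVP in the gas phase and a barrier is counted from the reactant at its lowest located minimum, unless something else is named. The blind forecast that the 4-pyridyl member would have the lower barrier does not hold: the barrier in electronic energy above the reactant at its lowest located minimum at ωB97M-V/def2-TZVP//B3LYP-D3(BJ)/def2-SVP in the gas phase for the 4-pyridyl member, 36.9 kcal/mol, is higher than that for the trimethoxysilyl member, 32.4 kcal/mol. On the size of the gap, the blind forecast of 3.0 kcal/mol for the gap by which the 4-pyridyl member would lie below the other, both barriers taken in electronic energy above the reactant at its lowest located minimum at ωB97M-V/def2-TZVP//B3LYP-D3(BJ)/def2-SVP in the gas phase, came out 7.5 kcal/mol too large. The barrier in electronic energy above the reactant at its lowest located minimum at ωB97M-V/def2-TZVP//B3LYP-D3(BJ)/def2-SVP in the gas phase of the trimethoxysilyl member lies 4.5 kcal/mol below that of the 4-pyridyl member.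

The two transition states can now be taken in turn. By bond order is meant the Wiberg bond order in the IAO basis, by charge the IAO charge, at B3LYP-D3(BJ)/def2-SVP. The bond to ask about at the start is O2-C8, which ends on the substituted carbon, and then C3-C9. O2-C8 is further along than C3-C9 at the transition state of the trimethoxysilyl member, and at the transition state of the 4-pyridyl member, O2-C8 is further along than C3-C9. For the evenness of the two bond changes, the synchronicity at the transition state of the trimethoxysilyl member, 0.55, is smaller than that at the transition state of the 4-pyridyl member, 0.61. At C8 itself, the atom that holds the varied group, the charge on C8 at the transition state of the 4-pyridyl member, 0.01 e, is more positive than that at the transition state of the trimethoxysilyl member, -0.30 e. The two members are about the same in the mean share of their change in bond order that the two forming and breaking bonds have made, the charge on C3, the charge on O2 and the charge on C9, all at the transition state. Along the path, the transition state is central in both members.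

The step ends at `CO[Si](/C=C\CCC=O)(OC)OC` in one member and at `O=CCC/C=C\c1ccncc1` in the other, and the reaction energy in electronic energy between the reactant and the product, each at its lowest located minimum at ωB97M-V/def2-TZVP//B3LYP-D3(BJ)/def2-SVP in the gas phase for the 4-pyridyl member, -18.0 kcal/mol, is higher than that for the trimethoxysilyl member, -21.0 kcal/mol. The method that supplied the geometries offers a second view of the pair, and the barrier in electronic energy above the reactant at its lowest located minimum at B3LYP-D3(BJ)/def2-SVP in the gas phase for the 4-pyridyl member, 29.6 kcal/mol, is higher than that for the trimethoxysilyl member, 24.4 kcal/mol.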